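How high is the barrier of the step `CO[C:6](=[CH2:5])/[CH:8]=[C:7](/[Si](C)(C)C)[CH3:1]>>CO/[C:6]([CH3:5])=[CH:8]/[C:7]([Si](C)(C)C)=[CH2:1]`, and how far does that number differ from level to level?

On the left, C7 carries the trimethylsilyl group and the methyl carbon C1, and H1 is one of the hydrogens on C1. C6 carries the methoxy group and the methylene end C5. C8, with one hydrogen of its own, links C7 and C6. Both groups stay where they are on the right, where C1 is a methylene end and C5 a methyl carbon. Reading the two drawings, H1-C1 breaks and H1-C5 forms. C1-C7 rises to a double bond and C8-C6 rises to a double bond. C7-C8 drops to a single bond and C6-C5 drops to a single bond. The step drawn here, read from left to right, is a [1,5]-sigmatropic hydrogen shift.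

The saddle point and the minima on both sides were optimised at B3LYP-D3(BJ)/def2-SVP, and every other level in this answer is a single point on those geometries. What does going to each of the other levels do to the barrier, and what value does the barrier then take? What separates the two minima at each level? What follows is electronic energy at B3LYP-D3(BJ)/def2-SVP in the gas phase, with each barrier counted from the reactant at its lowest located minimum, wherever nothing else is named.

Take the single points one after another. From B3LYP-D3(BJ)/def2-SVP to PBE0-D3(BJ)/def2-SVP//B3LYP-D3(BJ)/def2-SVP the barrier, counted from the reactant at its lowest located minimum, falls by 1.8 kcal/mol; both barriers are in electronic energy in the gas phase. Next comes the second single point. From B3LYP-D3(BJ)/def2-SVP to M06-2X/def2-TZVP//B3LYP-D3(BJ)/def2-SVP the barrier, counted from the reactant at its lowest located minimum, rises by 3.7 kcal/mol; both barriers are in electronic energy in the gas phase. The third single point closes the series of shifts. From B3LYP-D3(BJ)/def2-SVP to ωB97X-D/6-311+G(d,p)//B3LYP-D3(BJ)/def2-SVP the barrier, counted from the reactant at its lowest located minimum, rises by 2.7 kcal/mol; both barriers are in electronic energy in the gas phase.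

Now the barriers themselves, in that order of levels. The calculation starts from a barrier that comes to 34.8 kcal/mol above the reactant at its lowest located minimum, in electronic energy at B3LYP-D3(BJ)/def2-SVP in the gas phase. This saddle point also carries a barrier that comes to 33.0 kcal/mol above the reactant at its lowest located minimum, in electronic energy at PBE0-D3(BJ)/def2-SVP//B3LYP-D3(BJ)/def2-SVP in the gas phase. Next stands a barrier that comes to 38.5 kcal/mol above the reactant at its lowest located minimum, in electronic energy at M06-2X/def2-TZVP//B3LYP-D3(BJ)/def2-SVP in the gas phase. The third single point yields a barrier that comes to 37.5 kcal/mol above the reactant at its lowest located minimum, in electronic energy at ωB97X-D/6-311+G(d,p)//B3LYP-D3(BJ)/def2-SVP in the gas phase.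

Now the two ends of the step. Computed on the optimised minima, the step has a reaction energy of 0.3 kcal/mol between the reactant and the product, each at its lowest located minimum, in electronic energy at B3LYP-D3(BJ)/def2-SVP in the gas phase. The first single point yields a reaction energy of 0.1 kcal/mol between the reactant and the product, each at its lowest located minimum, in electronic energy at PBE0-D3(BJ)/def2-SVP//B3LYP-D3(BJ)/def2-SVP in the gas phase. Next stands a reaction energy of -0.4 kcal/mol between the reactant and the product, each at its lowest located minimum, in electronic energy at M06-2X/def2-TZVP//B3LYP-D3(BJ)/def2-SVP in the gas phase. The third single point closes the series with a reaction energy of -0.9 kcal/mol between the reactant and the product, each at its lowest located minimum, in electronic energy at ωB97X-D/6-311+G(d,p)//B3LYP-D3(BJ)/def2-SVP in the gas phase.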